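Which groups sit at the reacting atoms of `CC[C@@:4]1(c2cc(F)cc(F)c2)[CH2:2][C:1](=O)[O:9]1>>CC[C:4](c1cc(F)cc(F)c1)=[CH2:2].O=[C:1]=[O:9]`? As drawn, from left to right, this step is a loss of carbon dioxide from a beta-lactone ([2+2] cycloreversion to an alkene).

The reactant, `CC[C@@:4]1(c2cc(F)cc(F)c2)[CH2:2][C:1](=O)[O:9]1`, holds a four-membered ring of three carbons and one oxygen. C4 carries an ethyl group and a phenyl ring with a fluorine at each meta position, and the drawing fixes its configuration. C4 also has two ring partners, C2 and O9. C2 is a methylene group, bonded to C4 and C1 and otherwise bearing two hydrogens. C1 is the carbonyl carbon of the ring, with an oxygen outside the ring as its double-bond partner. O9 is the ring oxygen, singly bonded to C1 and C4.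

What stands on the other side? There are two molecules. One is the alkene `[CH2:2]=[C:4](CC)c1cc(F)cc(F)c1`, in which C4 bears the ethyl group and the fluorinated phenyl ring, and C2 is the methylene end of the double bond. C4 has no stereo mark in this molecule. The other is carbon dioxide, `O=[C:1]=[O:9]`, built from C1, O9 and the oxygen that was outside the ring.

Which bonds are gone, and which are new? Two bonds break: C2-C1 and C4-O9. Each of the two molecules on the product side comes from one half of the ring, C4 and C2 in the alkene and C1 and O9 in carbon dioxide. C2-C4 rises to a double bond. O9-C1 rises to a double bond, and C1 then bears a double bond to each of its oxygens.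

The comparison is of electronic energies in the gas phase; both levels are run on one set of geometries, from B3LYP-D3(BJ)/def2-SVP; by reaction energy is meant the difference between the separate, relaxed molecules of the two sides. From B3LYP-D3(BJ)/def2-SVP to ωB97M-V/def2-TZVP this step's reaction energy goes from -7.7 kcal/mol to -6.5 kcal/mol, a shift of +1.2 kcal/mol. Within the class, over 172 counted steps, the median shift is +1.2 kcal/mol and eight of ten fall between +0.3 kcal/mol and +1.7 kcal/mol; this step is among those counted and lies inside that span. On a further step of the class, add 1.2 kcal/mol to the value at B3LYP-D3(BJ)/def2-SVP, and the result estimates its reaction energy at ωB97M-V/def2-TZVP, with a margin of 0.9 kcal/mol (how far the span above reaches from its median); it is the shift's spread that the margin measures: how near either level comes to the true value is another matter. Worked on this step, -7.7 kcal/mol plus 1.2 kcal/mol makes -6.5 kcal/mol: the value at ωB97M-V/def2-TZVP, to the tenth.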